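`COC(=O)c1ccc([C:5](=[O:1])[N:7](C)[SiH3:2])cc1`

How far does the barrier of this step depend on the kind of calculation behind it, and what should I allow for on the next step of its class?

Let us start with the bonds: Si2-O1 has to be made and Si2-N7 has to be broken in this reaction: `COC(=O)c1ccc([C:5](=[O:1])[N:7](C)[SiH3:2])cc1>>COC(=O)c1ccc(/[C:5]([O:1][SiH3:2])=[N:7]\C)cc1`. The step drawn here, read from left to right, is a 1,3-shift of a silyl group from nitrogen to oxygen.

Take the left-hand molecule group by group. At its centre is a benzene ring of six carbons, with two groups para to each other. One is a methyl ester group, which is the same on both sides of the arrow. The other is the amide group that reacts. Its carbon, C5, is bonded to a ring carbon, carries a double bond to O1 and a single bond to N7. N7 has three neighbours: C5, a methyl group and Si2. Si2 bears three hydrogens, and N7 is its one other neighbour. O1 has C5 as its sole partner. Read as a chain, the reacting atoms run O1, C5, N7, Si2, with the silicon at one end and the oxygen at the other.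

In this step, Si2-N7 breaks and the new bond Si2-O1 forms. Between the two atoms in the middle of the chain, N7-C5 rises to a double bond, and C5-O1 drops to a single bond. Nothing is added or lost, so reactant and product are isomers. The right-hand molecule is a silyl imidate: O1 now bears the silyl group, and N7 keeps its methyl group beside the new double bond to C5.

Both barriers are electronic energies in the gas phase, counted from the reactant at its lowest located minimum, on geometries from B3LYP-D3(BJ)/def2-SVP. The barrier of this step: 12.1 kcal/mol at B3LYP-D3(BJ)/def2-SVP; 10.4 kcal/mol at ωB97M-V/def2-TZVP; the move, -1.7 kcal/mol. That move has a median of -2.1 kcal/mol in its class (77 steps computed alike) and runs from -3.8 kcal/mol to -1.5 kcal/mol in eight of ten: this step lies inside that span. Add the class's median to a barrier at B3LYP-D3(BJ)/def2-SVP: in eight of ten or more of these steps the sum lay within 1.7 kcal/mol of the barrier at ωB97M-V/def2-TZVP; on a next step of the class allow for as much. Tried on this step: 10.0 kcal/mol expected, 10.4 kcal/mol found at ωB97M-V/def2-TZVP: off by 0.4 kcal/mol, inside the allowance.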